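Take the step as drawn, `CCC[C:5]([CH:3]=[CH2:6])=[CH2:9].O=C[CH:1]=[CH2:4]>>CCC[C:5]1=[CH:3][CH2:6][C@@H:1](C=O)[CH2:4][CH2:9]1`, and read off what sits on the reacting atoms. C5 carries the propyl chain and is bonded to C3 and to C9. C3 bears a hydrogen and no other group, while C6 and C9 are methylene ends. On the other partner, C1 carries the formyl group and C4 is again a methylene end. C6-C1 and C9-C4 are the two new bonds. C3-C5 rises to a double bond, while C6-C3, C5-C9 and C1-C4 each drop to a single bond. The product holds a six-membered ring with the propyl chain on C5 and the formyl group on C1.

The step drawn here, read from left to right, is a Diels-Alder reaction.

The transition state in question is endo, with the formyl group s-cis to the reacting C1-C4 double bond and with a ring of six reacting atoms. How high is its barrier? Which kind of energy does a quoted height belong to, and from which zero is it counted? A sceptic wants these settled before accepting any single figure.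

So the terms come before the numbers: here the level is ωB97M-V/def2-TZVP//B3LYP-D3(BJ)/def2-SVP in the gas phase, energies are told in electronic energy and a barrier is measured from the separated molecules, save where something else is named. Taken bare, the saddle point presents a 15.3 kcal/mol barrier above the separated molecules, in electronic energy at ωB97M-V/def2-TZVP//B3LYP-D3(BJ)/def2-SVP in the gas phase.

What happens to that height once the nuclei carry their zero-point motion? The step then presents a 17.1 kcal/mol barrier above the separated molecules, in electronic energy with zero-point energy at ωB97M-V/def2-TZVP//B3LYP-D3(BJ)/def2-SVP in the gas phase. And with thermal terms in the enthalpy? The saddle point stands at a 16.3 kcal/mol barrier above the separated molecules, in enthalpy at ωB97M-V/def2-TZVP//B3LYP-D3(BJ)/def2-SVP in the gas phase. The next question concerns the free energy, with every mode treated as harmonic. Here the step has a 29.7 kcal/mol barrier above the separated molecules, in free energy (harmonic, 1 atm) at ωB97M-V/def2-TZVP//B3LYP-D3(BJ)/def2-SVP in the gas phase. Does the handling of the low modes matter? Treated after Grimme, they give a 30.4 kcal/mol barrier above the separated molecules, in free energy (low modes after Grimme, 1 atm) at ωB97M-V/def2-TZVP//B3LYP-D3(BJ)/def2-SVP in the gas phase.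

One choice remains open in a free energy. For a dissolved species, the standard state is a fixed concentration of that species, where a gas is referred to a fixed pressure. On the concentration footing the harmonic treatment shows a 27.8 kcal/mol barrier above the separated molecules, in free energy (harmonic, 1 M) at ωB97M-V/def2-TZVP//B3LYP-D3(BJ)/def2-SVP in the gas phase. With the Grimme treatment the step shows a 28.5 kcal/mol barrier above the separated molecules, in free energy (low modes after Grimme, 1 M) at ωB97M-V/def2-TZVP//B3LYP-D3(BJ)/def2-SVP in the gas phase.

With two partners in play, where does the count of a height begin? How far apart do the two possible zeros lie? Counted from the complex of the two partners the barrier in electronic energy at B3LYP-D3(BJ)/def2-SVP in the gas phase is 2.1 kcal/mol higher than counted from the separated molecules. One caution: in a basis of this size each partner borrows the other's basis functions once the two are close, which lowers the complex and the transition state by a few kcal/mol against the separated molecules (basis-set superposition). What height does the complex give as its zero in the main treatment? The calculation gives a 15.3 kcal/mol barrier above the complex of the two partners, in electronic energy at ωB97M-V/def2-TZVP//B3LYP-D3(BJ)/def2-SVP in the gas phase. For the free energy with Grimme's low modes, the same zero yields an 18.3 kcal/mol barrier above the complex of the two partners, in free energy (low modes after Grimme, 1 atm) at ωB97M-V/def2-TZVP//B3LYP-D3(BJ)/def2-SVP in the gas phase.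

Where does the step lead?

The path has a reaction energy of -38.5 kcal/mol between the minima at the two ends of the path, in electronic energy at B3LYP-D3(BJ)/def2-SVP in the gas phase.

The step has a reaction energy of -40.8 kcal/mol between the minima at the two ends of the path, in electronic energy at ωB97M-V/def2-TZVP//B3LYP-D3(BJ)/def2-SVP in the gas phase.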